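Start with the structure `C[C@:8](N)([CH:4]=O)[CH:9]=[CH2:5]`. C8 is a carbon with four different neighbours: a methyl group, an amino group, the aldehyde carbon C4 and the vinyl carbon C9. C9 is doubly bonded to the terminal methylene carbon C5. The aldehyde therefore sits one atom away from the alkene, and the amino group sits on the very carbon that the aldehyde is attached to.

The product is `C/[C:8](N)=[CH:9]\[CH2:5][CH:4]=O`. Here the formyl group hangs on C5, and C8 still carries its methyl and amino groups. Reading one drawing against the other, C8-C4 breaks and C4-C5 forms. C8-C9 rises to a double bond, and C9-C5 drops to a single bond. The formyl group walks from one end of the three-carbon unit to the other end, and the double bond shifts the opposite way. At the saddle point the reacting atoms C4, C8, C9 and C5 form a ring of four atoms.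

How high a climb does such a formyl shift cost, and where does the product end lie against the starting aldehyde? And what does the number depend on, once the method is changed while the structures are kept? A word on conventions is needed beforehand: unless something else is named, an energy here is an electronic energy at B3LYP-D3(BJ)/def2-SVP in the gas phase, and a barrier is counted from the minimum at the reactant end of the path.

For the climb itself, on the geometries optimised at B3LYP-D3(BJ)/def2-SVP, the saddle point's and those of the minima on both sides, the barrier in electronic energy above the minimum at the reactant end of the path in the gas phase comes to 57.6 kcal/mol at B3LYP-D3(BJ)/def2-SVP, 57.7 kcal/mol at B3LYP/def2-SVP and 59.8 kcal/mol at M06-2X/def2-TZVP. For the role of the dispersion correction, at B3LYP-D3(BJ)/def2-SVP, in electronic energy, the D3(BJ) dispersion term moves the barrier, counted from the minimum at the reactant end of the path, by 0.1 kcal/mol, which counts as about the same. As for the change of both method and basis set, going from B3LYP-D3(BJ)/def2-SVP to M06-2X/def2-TZVP//B3LYP-D3(BJ)/def2-SVP, in electronic energy in the gas phase, raises the barrier, counted from the minimum at the reactant end of the path, by 2.2 kcal/mol.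

Now the product end. With the geometry's own method the step shows a -9.3 kcal/mol reaction energy in electronic energy between the minima at the two ends of the path at B3LYP-D3(BJ)/def2-SVP in the gas phase. Leaving the dispersion term out, the calculation gives a -10.2 kcal/mol reaction energy in electronic energy between the minima at the two ends of the path at B3LYP/def2-SVP//B3LYP-D3(BJ)/def2-SVP in the gas phase. The remaining single points yield a -7.5 kcal/mol reaction energy in electronic energy between the minima at the two ends of the path at M06-2X/def2-TZVP//B3LYP-D3(BJ)/def2-SVP in the gas phase.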